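Only the structures, the bonds that change, the level and the medium were open to the forecaster. No number of the calculation was open to the forecaster. The reaction as drawn is `[H]/N=[CH:9]\[C:7](=O)O.OCC[NH2:3]>>[H]/N=[CH:9]\[NH:3]CCO.O=[CH:7]O`. Partner A is `[NH2:3]CCO`, which bears N3 and H3, and partner B is `[H]/N=[CH:9]\[C:7](=O)O`, which bears C7 and C9. In partner A, N3 carries H3 and a two-carbon chain that ends in a hydroxyl group. In partner B, C9 is doubly bonded to the imine nitrogen and singly bonded to C7, the carbon of the carboxyl group. Two bonds form, H3-C7 and N3-C9, and two break, N3-H3 and C7-C9. C9 keeps its double bond to the imine nitrogen, and C7 keeps both of its oxygens. At the transition state the reacting atoms form a ring of four atoms.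

The forecaster pictured N3 adding to C9 with H3 migrating onto C7 in one concerted move. The forecaster reasoned that this small ring would force the hydrogen shift and the carbon-carbon cleavage to run together. The forecaster judged that such a shift would be costly because the orbitals would align poorly and the hydrogen would travel a bent path. The forecaster thought that the carboxyl group on C7 would help somewhat. With no second molecule to assist, the barrier should carry the whole cost of the four-centre shift. The forecaster reasoned that H3 would stand roughly midway between N3 and C7, and it concluded that the transition state would be central. N3-H3 should be stretched past its normal length, and H3-C7 should be partly formed.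

Now the energies. Energies are given in electronic energy at M06-2X/def2-TZVP//B3LYP-D3(BJ)/def2-SVP in the gas phase, unless something else is named, and a barrier is counted from the separated molecules. The calculation yields a 68.7 kcal/mol barrier in electronic energy above the separated molecules at B3LYP-D3(BJ)/def2-SVP in the gas phase. The second figure for the same climb is a 71.8 kcal/mol barrier in electronic energy above the separated molecules at M06-2X/def2-TZVP//B3LYP-D3(BJ)/def2-SVP in the gas phase. The blind forecast of 48.0 kcal/mol for the barrier in electronic energy above the separated molecules at M06-2X/def2-TZVP//B3LYP-D3(BJ)/def2-SVP in the gas phase came out 23.8 kcal/mol too low.

Next comes the distortion of each partner. The electronic distortion energy of partner A at B3LYP-D3(BJ)/def2-SVP in the gas phase, 6.7 kcal/mol, is smaller than that of partner B, 88.3 kcal/mol. The distorted pair shows an electronic interaction energy of -26.4 kcal/mol between the two distorted partners at the transition state at B3LYP-D3(BJ)/def2-SVP in the gas phase. Across the whole step the computed balance is a reaction energy of -4.1 kcal/mol in electronic energy between the separate, relaxed molecules of the two sides at M06-2X/def2-TZVP//B3LYP-D3(BJ)/def2-SVP in the gas phase.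

The saddle point itself has a single imaginary frequency of 520i cm-1. H3-C7 makes up 83% of the stretching of the four forming and breaking bonds in the imaginary mode, and C7-C9 makes up 11% of the stretching of the four forming and breaking bonds in the imaginary mode. The new bond to hydrogen appears in the optimised structure with H3-C7 at 1.12 Å at the product end of the path and H3-C7 at 1.99 Å at the transition state. The forecast of 1.40 Å for H3-C7 came out 0.59 Å too short.

The bond that H3 leaves comes with N3-H3 at 1.02 Å at the reactant end of the path and N3-H3 at 1.06 Å at the transition state. The forecast of 1.28 Å for N3-H3 came out 0.22 Å too long.

The two bonds between heavy atoms complete the ring, with N3-C9 at 1.57 Å and C7-C9 at 2.32 Å.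

The electron distribution comes next. The charges are IAO charges and the bond orders are of Wiberg's kind, in the IAO basis, at B3LYP-D3(BJ)/def2-SVP. Partner A has given up 0.53 e of charge at the transition state, and partner B has taken up 0.53 e of charge at the transition state. The nitrogen of the amine has N3 with a charge of -0.56 e at the reactant end of the path and N3 with a charge of -0.25 e at the transition state. The carboxyl carbon has C7 with a charge of 0.49 e at the reactant end of the path and C7 with a charge of 0.12 e at the transition state.

What remains is the look of the transition state, bond by bond. N3-C9 has made 68% of its change in bond order, and C7-C9 has made 71% of its change in bond order. H3-C7 has made 12% of its change in bond order, and N3-H3 has made 21% of its change in bond order. The guess that the hydrogen shift and the carbon-carbon cleavage would run together does not hold: the cleavage runs well ahead of the shift. The four forming and breaking bonds have made 43% of their change in bond order on average. The blind forecast that the transition state would be central holds: the transition state is central.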